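`Br[C:5]#[N+:9][O-:7].C[C:2](c1ncco1)=[O:1]>>C[C@@:2]1(c2ncco2)[O:7][N:9]=[C:5](Br)[O:1]1`

`[CH:5]#[N+:9][O-:7].C[C:2](c1ncco1)=[O:1]>>C[C@:2]1(c2ncco2)[O:7][N:9]=[CH:5][O:1]1`

The two reactions drawn here belong to one class: read from left to right, each is a 1,3-dipolar cycloaddition of a nitrile oxide to a carbonyl group.

One thing differs between the two drawings: the atom on C5 of the nitrile oxide, bromine in the bromo member and hydrogen in the hydrogen member. Everything else is shared. In both members the nitrile oxide is a chain of three atoms: C5 is triple-bonded to N9, which carries the positive formal charge, and N9 is singly bonded to O7, which carries the negative one. Its partner is a methyl ketone. The carbonyl carbon C2, double-bonded to O1, bears a methyl group and an oxazole ring, joined through the ring carbon that lies between the ring's nitrogen and its oxygen. Two bonds form: C5-O1 and O7-C2. As drawn, no bond breaks. O1-C2 drops to a single bond and C5-N9 goes from triple to double, so neither formal charge remains in the product. The changed group sits directly on C5, an atom that gains a bond, and it stays there in the product. Each product is a five-membered ring of the atoms O1, C2, O7, N9 and C5, and C2 keeps its methyl group and its oxazole ring.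

Gaps of 1.0 kcal/mol or less are left uncalled; the level B3LYP-D3(BJ)/def2-SVP and the gas phase hold for every barrier here; the geometries come from B3LYP-D3(BJ)/def2-SVP for both kinds of energy, the harmonic frequencies from the same level; the two barriers have one kind of zero: the separated molecules; to get the zero-point-corrected energy, the harmonic vibrations' zero-point energy is added to the electronic energy. The bromo member's barrier stands at 8.9 kcal/mol and the hydrogen member's at 12.6 kcal/mol in electronic energy, a gap of 3.7 kcal/mol with the bromo member as the lower. In the zero-point-corrected energy the calculation gives 9.4 kcal/mol for the bromo member and 13.9 kcal/mol for the hydrogen member: the two lie 4.5 kcal/mol apart, and the bromo member has the lower barrier. The bromo member's barrier moves by +0.5 kcal/mol from electronic energy to the zero-point-corrected energy, the hydrogen member's by +1.3 kcal/mol; taken as the hydrogen member's barrier less the bromo member's, the gap is +3.7 kcal/mol in electronic energy and +4.5 kcal/mol in the zero-point-corrected energy, a move of 0.8 kcal/mol. Among 38 counted pairs that 39 reactions of the class form, the sizes of the moves have these medians: 1.3 kcal/mol for a barrier, 0.6 kcal/mol for a gap; for eight of ten gaps the move is 0.8 kcal/mol or less; 33 of the pairs have a gap that is called in electronic energy: in the zero-point-corrected energy the order is kept in 33 of these, turned round in none and too close to call in none; the count holds this pair too. Where a further pair of the class comes in, take the gap in electronic energy as the estimate of the gap in the zero-point-corrected energy, usually to within 0.8 kcal/mol; a barrier by itself moves by 1.3 kcal/mol in the median, at least twice as far as a gap (0.6 kcal/mol); how true the harmonic treatment is lies outside these numbers. For this pair the gap's move is 0.8 kcal/mol: within the 0.8 kcal/mol of eight in ten; the order of the two holds, with the bromo member the lower in electronic energy as in the zero-point-corrected energy.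

How often such an estimate holds was counted on some computed cases of the class; for further cases it may hold less often.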